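`OC[C:3](/[CH:8]=[CH:6]\[CH:4]=[CH2:9])=[CH2:2]>>OC[C:3]1=[CH:8][CH:6]=[CH:4][CH2:9][CH2:2]1`

`c1cc([C:3](/[CH:8]=[CH:6]\[CH:4]=[CH2:9])=[CH2:2])ccn1>>c1cc([C:3]2=[CH:8][CH:6]=[CH:4][CH2:9][CH2:2]2)ccn1`

Each of the two reactions drawn here, read from left to right, is a 6 pi electrocyclic ring closure.

The single change between the two structures is the group on C3: the hydroxymethyl member carries a hydroxymethyl group there, and the 4-pyridyl member carries a pyridine ring, joined through the ring carbon opposite its nitrogen. Each reactant is an open chain of six carbons, running C2, C3, C8, C6, C4, C9, with methylene ends at C2 and C9. Three conjugated double bonds, C3-C2, C6-C8 and C9-C4, are linked by the single bonds C8-C3 and C4-C6, and the central double bond C6-C8 is drawn cis. In both reactions the two chain ends join: C9-C2 forms, and no bond breaks. C3-C2 drops to a single bond, C6-C8 drops to a single bond and C9-C4 drops to a single bond. C8-C3 rises to a double bond and C4-C6 rises to a double bond. The changed group stands on C3, next to C2, one of the two atoms of the new bond. Each product is a cyclohexadiene, a six-membered carbon ring with two conjugated double bonds, and it bears its group on a double-bonded ring carbon.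

No structure is optimised anew for either level: the geometries are those of B3LYP-D3(BJ)/def2-SVP; a barrier means, for both members, the height above the reactant at its lowest located minimum; a gap is called only where it is larger than 1.0 kcal/mol; the barriers are told in electronic energy, in the gas phase.

The hydroxymethyl member comes to a barrier of 28.0 kcal/mol at M06-2X/def2-TZVP, the 4-pyridyl member to one of 26.8 kcal/mol: the two lie 1.2 kcal/mol apart, and the 4-pyridyl member has the lower barrier.

At ωB97M-V/def2-TZVP one finds a barrier of 27.8 kcal/mol for the hydroxymethyl member and of 27.0 kcal/mol for the 4-pyridyl member; at 0.8 kcal/mol apart the two are too close to call.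

The change from M06-2X/def2-TZVP to ωB97M-V/def2-TZVP moves the hydroxymethyl member's barrier by -0.2 kcal/mol and the 4-pyridyl member's by +0.2 kcal/mol: the gap (the 4-pyridyl member's barrier less the hydroxymethyl member's) goes from -1.2 kcal/mol to -0.8 kcal/mol and so moves by 0.4 kcal/mol.

With 108 pairs of 88 reactions of this class counted, by size, the median move is 0.2 kcal/mol for a barrier and 0.3 kcal/mol for a gap, and eight gaps of ten move by 0.4 kcal/mol or less; of the 64 pairs whose gap is called at M06-2X/def2-TZVP, the order is kept at ωB97M-V/def2-TZVP by 50, turned round by none and too close to call for 14; this pair is among those counted.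

If a further pair of this class is in question, the gap at ωB97M-V/def2-TZVP is usually found within 0.4 kcal/mol of the gap at M06-2X/def2-TZVP; a barrier by itself moves by 0.2 kcal/mol in the median, no further than a gap (0.3 kcal/mol); these numbers leave aside how near either level comes to the truth.

With 0.4 kcal/mol, the move of this pair's gap lies within the 0.4 kcal/mol that eight of ten keep; the order of the two is called at M06-2X/def2-TZVP and too close to call at ωB97M-V/def2-TZVP.

How often such an estimate holds was counted on some computed cases of the class; for further cases it may hold less often.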